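Everything starts from the drawn step: `CN(C)C(=O)[C:1](/[CH:5]=[N:7]/C)=[N+:6]=[N-:3]>>CN(C)C(=O)[c:1]1[cH:5][n:7](C)[n:3][n:6]1`. The forecaster thought at once that the open chain already held all five ring atoms: C1, C5, N7, N6 and N3. The step drawn here, read from left to right, is a ring closure of an alpha-diazoimine to a 1,2,3-triazole. What has to be known about this closure? The atoms that meet come first. The forecaster reasoned that the lone pair of N7 would act as the nucleophile and that the terminal diazo nitrogen N3 would be its acceptor.

How much would the substituents matter? The forecaster reasoned that the dimethylamide group on C1 should make the diazo group less eager to react and should raise the barrier. It thought that the methyl group on N7 would make that nitrogen more nucleophilic. The forecaster assumed that the imine would need no costly isomerization ahead of closure.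

What would the closure itself cost? The forecaster reasoned that the main cost would be bringing N3 and N7 together and starting to localize electrons onto the new bond. The forecaster concluded with one figure for the barrier and one distance for N7-N3 at the saddle point. And where along the way would that saddle point lie? The forecaster judged that the transition state would be central.

Each of these items now needs its number, and each number needs its terms. The level is ωB97M-V/def2-TZVP//B3LYP-D3(BJ)/def2-SVP in the gas phase and the energies are given in free energy (harmonic, 1 atm), unless something else is named; a barrier is counted from the minimum at the reactant end of the path.

How high is the climb? The calculation gives a barrier in free energy (harmonic, 1 atm) above the minimum at the reactant end of the path at ωB97M-V/def2-TZVP//B3LYP-D3(BJ)/def2-SVP in the gas phase that comes to 8.0 kcal/mol. The blind forecast of 17.0 kcal/mol for the barrier in free energy (harmonic, 1 atm) above the minimum at the reactant end of the path at ωB97M-V/def2-TZVP//B3LYP-D3(BJ)/def2-SVP in the gas phase lies 9.0 kcal/mol over the calculated value.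

Is there a hidden stop on the way? The path has a single stage. Is the top of the climb a genuine saddle point? The optimised structure has a single imaginary frequency of 172i cm-1. And the overall balance of the step? It comes to a reaction energy of -23.9 kcal/mol in free energy (harmonic, 1 atm) between the minima at the two ends of the path at ωB97M-V/def2-TZVP//B3LYP-D3(BJ)/def2-SVP in the gas phase.

The new ring bond is the next thing to examine, and a distance means little without a yardstick. The yardstick is an N7-N3 distance of 1.35 Å at the product end of the path. The optimised geometry has an N7-N3 distance of 2.30 Å at the transition state. The forecast of 2.05 Å for N7-N3 is 0.25 Å shorter than the calculated value.

A distance is one measure of a bond, and electrons give another. The charges are IAO charges and the bond orders are of Wiberg's kind, in the IAO basis, at B3LYP-D3(BJ)/def2-SVP. The forming bond shows a bond order of 0.28 for N7-N3 at the transition state. The remaining bonds of the chain carry a bond order of 1.12 for C5-C1, a bond order of 1.79 for N7-C5 and a bond order of 2.23 for N6-N3.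

What of the two atoms that meet? The calculation sets a charge of -0.30 e on N7 at the reactant end of the path beside a charge of -0.25 e on N7 at the transition state. The partner atom pairs a charge of -0.08 e on N3 at the reactant end of the path with a charge of -0.04 e on N3 at the transition state.

One question remains: how far along the path does the saddle point stand? N7-N3 has made 20% of its change in bond order. The blind forecast that the transition state would be central does not hold: this is an early transition state.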